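`F/[C:9](=[CH:7]/[CH:10]=[CH:2]\[CH:11]=[CH2:5])[CH2:6]c1ccccc1`

Note to self: one saddle point, several correct barriers, so always write down which one I mean.

Start with the drawing. C9 carries the fluorine and is bonded to C6, a methylene carbon that also carries the phenyl ring. One of the two hydrogens on C6 is named H6. From C9 a chain of three alternating double bonds runs out, C9-C7, C10-C2 and C11-C5, and it stops at a bare methylene end, C5.

The step as drawn: `F/[C:9](=[CH:7]/[CH:10]=[CH:2]\[CH:11]=[CH2:5])[CH2:6]c1ccccc1>>F[C:9](/[CH:7]=[CH:10]\[CH:2]=[CH:11]/[CH3:5])=[CH:6]\c1ccccc1`.

Walking from C6 gives C9, C7, C10, C2, C11 and C5, so H6 travels between the two ends of a seven-carbon stretch. The C6-H6 bond breaks and the H6-C5 bond forms. C6-C9, C7-C10 and C2-C11 each rise to a double bond, while C9-C7, C10-C2 and C11-C5 each drop to a single bond. In the product C5 is a methyl group, and the fluorine and the phenyl ring stay on their own carbons.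

As drawn, from left to right, this step is a [1,7]-sigmatropic hydrogen shift.

Open questions for this step. How high is the climb to the saddle point? From where is it counted? What do other levels make of the same geometries? What does a continuum medium change? And where does the step end up in energy?

Conventions for these notes: the level is ωB97M-V/def2-TZVP//B3LYP-D3(BJ)/def2-SVP in the gas phase and the energies are given in electronic energy, unless something else is named; a barrier is counted from the reactant at its lowest located minimum.

The calculation puts on this saddle point a barrier in electronic energy above the reactant at its lowest located minimum at ωB97M-V/def2-TZVP//B3LYP-D3(BJ)/def2-SVP in the gas phase that comes to 27.4 kcal/mol. The reactant end of the path is a starting point of its own. Counted from there, the same saddle point has a barrier in electronic energy above the minimum at the reactant end of the path at ωB97M-V/def2-TZVP//B3LYP-D3(BJ)/def2-SVP in the gas phase that comes to 21.7 kcal/mol.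

Now the level of theory, with the geometries held as they are. The barrier in electronic energy above the reactant at its lowest located minimum in the gas phase, always with the saddle point and the minima on both sides as optimised at B3LYP-D3(BJ)/def2-SVP, comes to 20.2 kcal/mol at B3LYP-D3(BJ)/def2-SVP, 23.6 kcal/mol at B3LYP/6-31G(d), 22.8 kcal/mol at B3LYP-D3(BJ)/def2-TZVP, 24.9 kcal/mol at ωB97X-D/6-311+G(d,p) and 27.4 kcal/mol at ωB97M-V/def2-TZVP.

Next I write each shift against the level of the geometries, so that I can look them up later. Set against B3LYP-D3(BJ)/def2-SVP, B3LYP/6-31G(d)//B3LYP-D3(BJ)/def2-SVP raises the barrier, counted from the reactant at its lowest located minimum, by 3.4 kcal/mol, both in electronic energy in the gas phase. Then, set against B3LYP-D3(BJ)/def2-SVP, B3LYP-D3(BJ)/def2-TZVP//B3LYP-D3(BJ)/def2-SVP raises the barrier, counted from the reactant at its lowest located minimum, by 2.6 kcal/mol, both in electronic energy in the gas phase. Lastly, set against B3LYP-D3(BJ)/def2-SVP, ωB97X-D/6-311+G(d,p)//B3LYP-D3(BJ)/def2-SVP raises the barrier, counted from the reactant at its lowest located minimum, by 4.7 kcal/mol, both in electronic energy in the gas phase.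

Solvent comes last, two continuum models for each of two solvents. Going from the gas phase to a conductor-like polarizable continuum model of acetonitrile at B3LYP-D3(BJ)/def2-SVP, in electronic energy, raises the barrier, counted from the reactant at its lowest located minimum, by 1.3 kcal/mol. In the same vein, going from the gas phase to the SMD (solvation model based on density) continuum model of acetonitrile at B3LYP-D3(BJ)/def2-SVP, in electronic energy, raises the barrier, counted from the reactant at its lowest located minimum, by 1.2 kcal/mol. Toluene next: going from the gas phase to a conductor-like polarizable continuum model of toluene at B3LYP-D3(BJ)/def2-SVP, in electronic energy, moves the barrier, counted from the reactant at its lowest located minimum, by 0.7 kcal/mol, which counts as about the same. And going from the gas phase to the SMD (solvation model based on density) continuum model of toluene at B3LYP-D3(BJ)/def2-SVP, in electronic energy, moves the barrier, counted from the reactant at its lowest located minimum, by 0.4 kcal/mol, which counts as about the same.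

Finally, where the step leads. The calculation assigns the step a -7.6 kcal/mol reaction energy in electronic energy between the minima at the two ends of the path at B3LYP-D3(BJ)/def2-SVP in the gas phase. The step also carries a -4.5 kcal/mol reaction energy in electronic energy between the minima at the two ends of the path at ωB97M-V/def2-TZVP//B3LYP-D3(BJ)/def2-SVP in the gas phase.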